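`C[S:6]C(F)(F)F.Fc1ccc([C:2](=[O:8])[O:9][OH:7])cc1`

Look at what the drawing puts around the reacting atoms. S6 carries a methyl group and a trifluoromethyl group. O7 is the terminal oxygen of the peroxide unit and bears H7, and O9 joins it to C2. C2 also holds the carbonyl oxygen O8 and a ring with a fluorine para to it. Here is the step: `C[S:6]C(F)(F)F.Fc1ccc([C:2](=[O:8])[O:9][OH:7])cc1>>C[S@:6](C(F)(F)F)=[O:7].Fc1ccc([C:2]([OH:8])=[O:9])cc1`. The step drawn here, read from left to right, is an oxidation of a sulfide or thiophene at sulfur by a peracid.

Which bonds must change? S6-O7 forms, H7-O8 forms, O7-H7 breaks and O7-O9 breaks. In the drawing, C2-O8 drops to a single bond and O9-C2 rises to a double bond.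

What would you predict from these groups? The forecaster reasoned that the trifluoromethyl group would pull electron density away from S6. That sulfur should then be a poorer nucleophile than in an ordinary dialkyl sulfide, and the barrier should lie above that of a simple sulfide oxidation. And the sequence? The forecaster expected S6-O7 to change first. H7-O8 should form afterwards, once O7 had become a sulfur-bound oxygen. The path would then run in two stages through one transition state, oxygen transfer and then proton relay. The forecaster reasoned that a sulfur short of electrons would need progress in the O7-O9 cleavage and that the proton would stay unmoved. The forecaster judged the transition state to be central.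

Now turn to the calculation and follow the path from the reactant end. Energies are given in electronic energy at B3LYP-D3(BJ)/def2-SVP in the gas phase, unless something else is named, and a barrier is counted from the complex of the two partners. The charges are IAO charges and the bond orders are of Wiberg's kind, in the IAO basis.

Watch S6-O7 and O7-O9 here. 3% into the stretch of the path in which the bonds change, the electronic energy at B3LYP-D3(BJ)/def2-SVP in the gas phase stands at 8.5 kcal/mol above the complex of the two partners; S6-O7 is 2.52 Å long (bond order 0.07), H7-O8 is 1.72 Å long (0.10), O7-H7 is 0.99 Å long (0.74), O7-O9 is 1.46 Å long (0.92).

Where does the transition state lie? The transition state comes at 53% of the stretch of the path in which the bonds change. The climb comes out as a barrier in electronic energy above the complex of the two partners at B3LYP-D3(BJ)/def2-SVP in the gas phase that comes to 19.4 kcal/mol. Beside it stands a barrier in electronic energy above the complex of the two partners at ωB97M-V/def2-TZVP//B3LYP-D3(BJ)/def2-SVP in the gas phase that comes to 26.1 kcal/mol. On the height of the climb, the blind forecast of 21.0 kcal/mol for the barrier in electronic energy above the complex of the two partners at B3LYP-D3(BJ)/def2-SVP in the gas phase came out 1.6 kcal/mol too high, which counts as a hit. The blind forecast that the transition state would be central does not hold: judged by how far the bond changes have come, the transition state is early.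

Do the bonds change together or one after the other? The forecast that S6-O7 would change before H7-O8 along the path holds: along the path H7-O8 lags behind S6-O7. For O7-O9, along the path O7-O9 changes before H7-O8. For the two bonds at H7, along the path H7-O8 and O7-H7 change together. As for the shape of the profile, the blind forecast that the path would run in two stages does not hold: the path has a single stage.

Now look at H7, O7 and O8. 75% into the stretch of the path in which the bonds change, the electronic energy at B3LYP-D3(BJ)/def2-SVP in the gas phase stands at 15.2 kcal/mol above the complex of the two partners; S6-O7 is 1.82 Å long (bond order 0.79), H7-O8 is 1.46 Å long (0.28), O7-H7 is 1.10 Å long (0.58), O7-O9 is 2.09 Å long (0.20). At 75% of that stretch the path is not yet at its end: the energy there lies 50.7 kcal/mol above the minimum at the product end of the path. The calculation gives a reaction energy of -35.5 kcal/mol in electronic energy between the minima at the two ends of the path at B3LYP-D3(BJ)/def2-SVP in the gas phase. A basis as small as def2-SVP describes oxidised sulfur poorly. On the same geometries the more reliable ωB97M-V/def2-TZVP gives this step a reaction energy of -44.4 kcal/mol.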